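Read as drawn, `C[O:3][C:6]Cl.Fc1c(F)c(F)c([SiH3:9])c(F)c1F>>C[O:3][C@@H:6](Cl)[SiH2:9]c1c(F)c(F)c(F)c(F)c1F` places a chlorine atom and the oxygen O3 of a methoxy group on C6, and these two are the only neighbours of that carbon on the left-hand side. Its partner has a silicon atom, Si9, that carries a benzene ring with five fluorine atoms, the hydrogen H9 and two further hydrogens. On the right-hand side C6 has four neighbours: O3, chlorine, Si9 and the former H9. Si9 keeps its ring and its two other hydrogens. Two bonds form, C6-Si9 and C6-H9, and one breaks, Si9-H9.

As drawn, from left to right, this step is an insertion of a singlet carbene into the Si-H bond of a hydrosilane.

The drawing ends there. It gives the two ends of the path and leaves the height between them open. How high does the saddle point stand? Above what is that height counted? And how much of the number belongs to the level of theory that delivers it?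

For what comes next, the level is ωB97M-V/def2-TZVP//B3LYP-D3(BJ)/def2-SVP in the gas phase, the energies are given in electronic energy and a barrier is counted from the separated molecules, unless something else is named. On that footing the calculation finds a barrier of 6.9 kcal/mol in electronic energy above the separated molecules at ωB97M-V/def2-TZVP//B3LYP-D3(BJ)/def2-SVP in the gas phase for the step.

The separated molecules are one possible starting point. The complex that the two partners form is another. The same saddle point, seen from there, carries a barrier of 12.5 kcal/mol in electronic energy above the complex of the two partners at ωB97M-V/def2-TZVP//B3LYP-D3(BJ)/def2-SVP in the gas phase. For the distance between the two zeros, counted from the complex of the two partners the barrier in electronic energy at B3LYP-D3(BJ)/def2-SVP in the gas phase is 8.3 kcal/mol higher than counted from the separated molecules. The depth of the complex is no sharp number here: in a double-zeta basis close partners borrow each other's basis functions, and that lowers both the complex and the transition state by a few kcal/mol against the separated molecules.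

Next comes the level of theory, with the structures held as they are. The saddle point and the minima stay in place while the energy is evaluated anew. One set of structures, the saddle point and the minima on both sides as optimised at B3LYP-D3(BJ)/def2-SVP, gives a barrier in electronic energy above the separated molecules in the gas phase of 4.1 kcal/mol at B3LYP-D3(BJ)/def2-SVP, 5.6 kcal/mol at B3LYP-D3(BJ)/6-31G(d), 7.1 kcal/mol at M06-2X/6-311+G(d,p), 6.9 kcal/mol at M06-2X/def2-TZVP and 6.9 kcal/mol at ωB97M-V/def2-TZVP. Set against the level on which the geometries were optimised, from B3LYP-D3(BJ)/def2-SVP to B3LYP-D3(BJ)/6-31G(d)//B3LYP-D3(BJ)/def2-SVP the barrier, counted from the separated molecules, rises by 1.5 kcal/mol; both barriers are in electronic energy in the gas phase. The next comparison takes a different functional: from B3LYP-D3(BJ)/def2-SVP to M06-2X/6-311+G(d,p)//B3LYP-D3(BJ)/def2-SVP the barrier, counted from the separated molecules, rises by 3.0 kcal/mol; both barriers are in electronic energy in the gas phase. The last pair keeps that functional and changes the basis set: from B3LYP-D3(BJ)/def2-SVP to M06-2X/def2-TZVP//B3LYP-D3(BJ)/def2-SVP the barrier, counted from the separated molecules, rises by 2.8 kcal/mol; both barriers are in electronic energy in the gas phase.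

Where does the step lead? The step ends with a reaction energy of -55.1 kcal/mol in electronic energy between the minima at the two ends of the path at ωB97M-V/def2-TZVP//B3LYP-D3(BJ)/def2-SVP in the gas phase. The calculation also finds a reaction energy of -55.1 kcal/mol in electronic energy between the minima at the two ends of the path at B3LYP-D3(BJ)/def2-SVP in the gas phase.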